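`FC(F)(F)OC[C:6]1([Cl:5])[N:8]=[N:2]1>>FC(F)(F)OC[C:6][Cl:5].[N:8]#[N:2]`

`FC(F)(F)C[C:6]1([Cl:5])[N:8]=[N:2]1>>FC(F)(F)C[C:6][Cl:5].[N:8]#[N:2]`

The two reactions shown share their class: either one, taken from left to right as drawn, is a loss of dinitrogen from a diazirine to a carbene.

The trifluoromethoxy member and the trifluoromethyl member each have a single molecule on the left-hand side, built around a three-membered ring of one carbon and two nitrogen atoms, and two separate molecules on the right-hand side. In the ring, C6 is bonded to N8 and to N2, and a double bond joins N8 and N2; outside the ring, C6 carries Cl5 and a methylene carbon. The bonds C6-N8 and C6-N2 break, the ring is gone, and N8-N2 rises to a triple bond. The right-hand side therefore holds dinitrogen, made up of N8 and N2, and a carbene, in which C6 has two neighbours, Cl5 and the methylene carbon. The one group that is changed stands on that methylene carbon: in the trifluoromethoxy member an oxygen atom bonds it there, and in the trifluoromethyl member a carbon atom bearing three fluorine atoms does. On both sides of either reaction, the group stands one atom away from C6, with the methylene carbon between them, and none of its own bonds is among those that break.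

Gas phase and electronic energy are common to the four reaction energies; right-hand side less left-hand side, taken between the separate, relaxed molecules of the two sides: that is either member's reaction energy; the structures of reactants and products were optimised once, at B3LYP-D3(BJ)/def2-SVP, and both levels use them; lower means more negative or less positive, and a lower member is named only where the two differ by more than 1.0 kcal/mol.

The reaction energies at B3LYP-D3(BJ)/def2-SVP are 11.7 kcal/mol (the trifluoromethoxy member) and 15.6 kcal/mol (the trifluoromethyl member); the two differ by 3.9 kcal/mol, with the trifluoromethoxy member the lower.

At B3LYP-D3(BJ)/def2-TZVP the trifluoromethoxy member shows a reaction energy of 3.6 kcal/mol, the trifluoromethyl member one of 7.4 kcal/mol, so that the trifluoromethoxy member lies 3.8 kcal/mol lower.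

Run the trifluoromethyl member's reaction forwards and the trifluoromethoxy member's backwards, on paper: the energy of that exchange is the trifluoromethyl member's reaction energy less the trifluoromethoxy member's.

The step from B3LYP-D3(BJ)/def2-SVP to B3LYP-D3(BJ)/def2-TZVP changes the reaction energy of the trifluoromethoxy member by -8.1 kcal/mol and that of the trifluoromethyl member by -8.2 kcal/mol; with its sign, the difference is +3.9 kcal/mol before and +3.8 kcal/mol after the change, 0.1 kcal/mol apart.

The count for this class covers 102 pairs built from 78 reactions: one reaction energy shifts by 7.7 kcal/mol and a pair's difference by 0.4 kcal/mol (median sizes); in eight pairs out of ten the difference changes by 0.8 kcal/mol at most; a lower member can be named at B3LYP-D3(BJ)/def2-SVP in 64 pairs: at B3LYP-D3(BJ)/def2-TZVP the same member is lower in 55, the other in none, and the call is too close in 9; the pairs counted for the class include this pair.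

If a further pair from the class is to be judged, carry the difference at B3LYP-D3(BJ)/def2-SVP over unchanged; eight times out of ten the difference at B3LYP-D3(BJ)/def2-TZVP lies within 0.8 kcal/mol of that; in 55 of the 64 ranked pairs the lower member stays the same; one reaction energy alone shifts by 7.7 kcal/mol in the median, at least double the 0.4 kcal/mol of a difference; what is measured is the change of level, not the error of either level.

This pair: a change of 0.1 kcal/mol in the difference, within the 0.8 kcal/mol that covers eight pairs in ten; and the trifluoromethoxy member keeps the lower reaction energy from B3LYP-D3(BJ)/def2-SVP to B3LYP-D3(BJ)/def2-TZVP.

How often such an estimate holds was counted on some computed cases of the class; for further cases it may hold less often.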